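The forecaster judged the amide carbonyl of the substrate to be a weak activator of its alkene. The reaction, with its reacting atoms labelled, is `CC(C)(CNC(/[CH:6]=[CH:3]/CCC(O)=O)=O)O.[CH:9]1=[CH:4]C[CH:7]=[CH:2]1>>OC(CNC([C@@H:6]1[C@H:4]2[CH:9]=[CH:2][C@@H:7]([C@H:3]1CCC(O)=O)C2)=O)(C)C`. As drawn, the step is a Diels-Alder reaction. The forecaster was given the structures, the changing bonds, the method and the questions, and no number.

As drawn, C3 bears the chain that ends in the acid group, and C6 bears the amide carbonyl. Between the two sides C3-C7 and C6-C4 form, C6-C3, C7-C2 and C9-C4 each drop to a single bond, and C2-C9 rises to a double bond.

The forecaster reasoned that the nitrogen lone pair would compete for the carbonyl. It expected the alkene to be less reactive than an acrylic ester or an enal. The alkyl chain on C3 should raise the orbital energies of the alkene slightly. On the other side, the forecaster judged the cyclopentadiene an excellent diene held in the reactive shape. The flexible chains might add dispersion contact, and the acid and hydroxyl ends might stabilise the transition state somewhat. From these opposing points the forecaster inferred one value for the barrier.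

For the two forming bonds, the forecaster reasoned that the carbonyl would polarise the alkene and make C3 the more electrophilic end. It expected C3-C7 to be the shorter of the two at the saddle point. The forecaster judged that the difference should be moderate because the amide would be a weak acceptor and the alkyl group on C3 would oppose the polarisation, though this second premise is probably mistaken, as an alkyl donor on C3 tends to reinforce the polarisation. It guessed one length for each bond.

Now to the calculation: barriers are counted from the isolated molecules, in gas-phase electronic energy. Behind both energies and geometries stands a neural network potential, OrbMol v2. The potential was trained to match ωB97M-V with def2-TZVPD. Geometries and energies both carry a correction from a small network taught on related steps at the potential's target DFT level.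

The height of the step comes first. The calculation arrives at a barrier of 13.3 kcal/mol. The blind guess of 16.0 kcal/mol for the barrier lay 2.7 kcal/mol too high. The overall step carries an energy change of -30.3 kcal/mol between the separate, relaxed molecules of the two sides. One initial conformer underlies the barrier.

The next question is how the saddle point distributes charge and bonding; charges and Wiberg bond orders are from GFN2-xTB. The cyclopentadiene has given up electron density at the transition state, and the substrate has taken up electron density at the saddle point. The two forming bonds appear there as C3-C7 with a bond order of 0.39 in the transition state and C6-C4 with a bond order of 0.28. The bond between the alkene carbons stands as C6-C3 with a bond order of 1.46. Within the diene unit the same structure has C7-C2 with a bond order of 1.43, C2-C9 with a bond order of 1.40 and C9-C4 with a bond order of 1.49.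

For comparison, the product has a C3-C7 distance of 1.56 Å at the product end of the path and C6-C4 measuring 1.57 Å at the path's product end. The lengths at the transition state remain. The computed structure shows C3-C7 measuring 2.10 Å at the saddle. The forecast of 2.17 Å for C3-C7 was 0.07 Å too long. The other forming bond appears as C6-C4 measuring 2.30 Å at the saddle point. The forecast of 2.31 Å for C6-C4 ended up 0.01 Å too long. The carbonyl group on the alkene lies away from the diene (exo), and the other approach is not told here.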